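`Clc1ccc([N:1]=[C:10]=[N:4]c2ccc(Cl)cc2)cc1.[O:6]=[CH:3][OH:5]`

Note to self, reacting atoms as drawn: N1 and N4 each carry a para-chlorophenyl ring, C10 between them carries nothing beyond those two nitrogens, and on the acid C3 holds one hydrogen plus the oxygens O5 and O6, with H5 sitting on O5: `Clc1ccc([N:1]=[C:10]=[N:4]c2ccc(Cl)cc2)cc1.[O:6]=[CH:3][OH:5]>>Clc1ccc([NH:1]/[C:10](=[N:4]/c2ccc(Cl)cc2)[O:6][CH:3]=[O:5])cc1`.

The step drawn here, read from left to right, is an addition of a carboxylic acid to a carbodiimide over a ring of six, giving the O-acylisourea.

Left side, two molecules. One is the carbodiimide, a three-atom chain N1, C10, N4 joined by two double bonds, with the same aryl group at each end. The other is formic acid: O6 is its carbonyl oxygen, O5 its hydroxyl oxygen.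

Right side, one molecule, the O-acylisourea. C10 now has three neighbours, N1, N4 and O6. N1 carries its aryl ring, C10 and the former H5, while N4 carries its aryl ring and is double-bonded to C10, so the two nitrogens are no longer alike. O6 bridges C10 and C3, and C3 keeps its hydrogen.

New on the product side: C10-O6 and N1-H5, two bonds. Gone: O5-H5, one bond, with H5 passing from O5 to N1. The drawing also shows three changes of bond type. N1-C10 drops to a single bond. O6-C3 drops to a single bond. C3-O5 rises to a double bond. Note the exchange of roles on the acid: the oxygen that ends up on C10 is O6, the carbonyl oxygen of formic acid, and O5, which lost H5, is the carbonyl oxygen of the product.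

Electronic energies in the gas phase are used throughout; one set of geometries, optimised at B3LYP-D3(BJ)/def2-SVP, serves both levels; each reaction energy is taken between the separate, relaxed molecules of the two sides. This step's reaction energy reads -18.6 kcal/mol at B3LYP-D3(BJ)/def2-SVP and -15.6 kcal/mol at ωB97M-V/def2-TZVP; the shift is +3.0 kcal/mol. In this class, with 71 steps counted, shifts run from +1.9 kcal/mol to +3.1 kcal/mol in eight cases of ten, with a median of +2.2 kcal/mol; among those counted, this step lies inside that span. For a further step in this class, the estimate of the reaction energy at ωB97M-V/def2-TZVP is the value at B3LYP-D3(BJ)/def2-SVP plus 2.2 kcal/mol, allowing 0.9 kcal/mol, that span's farthest reach from its median; it is the shift's spread that the margin measures: how near either level comes to the true value is another matter. For this step the rule yields -18.6 kcal/mol plus 2.2 kcal/mol, that is -16.4 kcal/mol, where ωB97M-V/def2-TZVP gives -15.6 kcal/mol, a gap of 0.8 kcal/mol, inside the margin; without the median shift the two values lie 3.0 kcal/mol apart.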